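`[H]/N=[C:4](/C(C)C)[CH2:8][C:3](=[O:9])[NH:7]C`

Three bonds carry the step as drawn: N7-C4 forms, while C8-C4 breaks and N7-C3 breaks. The reactant `[H]/N=[C:4](/C(C)C)[CH2:8][C:3](=[O:9])[NH:7]C` holds an imine carbon, C4, which bears an isopropyl group and the methylene carbon C8. C8 is joined to the carbonyl carbon C3, and C3 is joined to the oxygen O9 and to the amide nitrogen N7, which bears a methyl group. The chain from C4 through C8 and C3 to N7 is therefore unbroken in the reactant, and N7 has no bond to C4. In the products the methylamino nitrogen stands directly on the imine carbon, giving `[H]/N=[C:4](/C(C)C)[NH:7]C`, and the three atoms C8, C3 and O9 leave as `[O:9]=[C:3]=[CH2:8]`. In that fragment C8-C3 rises to a double bond. The oxygen O9 remains attached to C3 throughout. At the saddle point four of the five labelled atoms, C4, C8, C3 and N7, form a ring, and the bond from C3 to O9 lies outside it. In effect the nitrogen is handed from C3 to C4 while the two-carbon unit between them is expelled.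

How high is the saddle point of such an exchange, and where does the pair of products lie against the reactant? A convention is needed to state any energy: the level is B3LYP-D3(BJ)/def2-SVP in the gas phase and the energies are given in electronic energy, unless something else is named; a barrier is counted from the minimum at the reactant end of the path. The saddle point and the minima on both sides of it were optimised at that level, and every other level named below is a single point on those structures. For the geometry's own level the calculation finds a barrier of 72.3 kcal/mol in electronic energy above the minimum at the reactant end of the path at B3LYP-D3(BJ)/def2-SVP in the gas phase. The product side appears with a 31.9 kcal/mol reaction energy in electronic energy between the minima at the two ends of the path at B3LYP-D3(BJ)/def2-SVP in the gas phase.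

What do the other levels give for the same structures? The nearest by name is taken next, and here the computed value is a barrier of 75.3 kcal/mol in electronic energy above the minimum at the reactant end of the path at B3LYP/def2-SVP//B3LYP-D3(BJ)/def2-SVP in the gas phase. Set against the level of the geometry, going from B3LYP-D3(BJ)/def2-SVP to B3LYP/def2-SVP//B3LYP-D3(BJ)/def2-SVP, in electronic energy in the gas phase, raises the barrier, counted from the minimum at the reactant end of the path, by 3.0 kcal/mol. The two ends of the path are separated by a 31.9 kcal/mol reaction energy in electronic energy between the minima at the two ends of the path at B3LYP/def2-SVP//B3LYP-D3(BJ)/def2-SVP in the gas phase.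

Next comes a level of another name, for which the single points yield a barrier of 75.1 kcal/mol in electronic energy above the minimum at the reactant end of the path at M06-2X/def2-TZVP//B3LYP-D3(BJ)/def2-SVP in the gas phase. In this case going from B3LYP-D3(BJ)/def2-SVP to M06-2X/def2-TZVP//B3LYP-D3(BJ)/def2-SVP, in electronic energy in the gas phase, raises the barrier, counted from the minimum at the reactant end of the path, by 2.9 kcal/mol. The accompanying value for the products is a 30.7 kcal/mol reaction energy in electronic energy between the minima at the two ends of the path at M06-2X/def2-TZVP//B3LYP-D3(BJ)/def2-SVP in the gas phase.

The remaining level returns a barrier of 76.3 kcal/mol in electronic energy above the minimum at the reactant end of the path at ωB97M-V/def2-TZVP//B3LYP-D3(BJ)/def2-SVP in the gas phase. With it belongs a 31.7 kcal/mol reaction energy in electronic energy between the minima at the two ends of the path at ωB97M-V/def2-TZVP//B3LYP-D3(BJ)/def2-SVP in the gas phase. As for the shift, going from B3LYP-D3(BJ)/def2-SVP to ωB97M-V/def2-TZVP//B3LYP-D3(BJ)/def2-SVP, in electronic energy in the gas phase, raises the barrier, counted from the minimum at the reactant end of the path, by 4.0 kcal/mol.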